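`[H]/N=[C:2]1\[C:5](=O)[NH:4][CH2:7]1`

An imino group sits on C2 and a carbonyl oxygen on C5, the two neighbouring carbons of a four-membered ring that N4 and C7 complete, in the step `[H]/N=[C:2]1\[C:5](=O)[NH:4][CH2:7]1>>[NH:4]=[CH2:7].N=[C:2]=[C:5]=O`. The steps of its class are taken from two public data sets and computed anew: those in which the same pattern of bonds between the same elements forms, breaks and changes in order.

The reactant is a cyclic amide, a beta-lactam, and its ring runs from C2 to C5, on to N4, on to C7 and back to C2. C5 is the carbonyl carbon of the amide and bears no hydrogen. N4 is the amide nitrogen, bonded to C5 and C7, and it bears one hydrogen. C7 is a methylene carbon lying between N4 and C2. C2 bears no hydrogen; it is bonded to C5 and C7 within the ring and doubly bonded to the imine nitrogen outside it, and that nitrogen bears one hydrogen. No carbon substituent stands on any ring atom.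

All four ring bonds take part in the step. C7-C2 breaks, and N4-C5 breaks; these two bonds lie opposite each other in the ring and share no atom. C5-C2 rises to a double bond, and C7-N4 rises to a double bond. One ring thus gives two open-chain molecules, and every hydrogen stays on the atom that bears it in the reactant. The new double bond between N4 and C7 makes methanimine, `C=N`. The new double bond between C2 and C5 makes the cumulated chain `N=[C:2]=[C:5]=O`, in which C2 and C5 each carry two double bonds. At the saddle point of this step, the reacting atoms form a ring of four atoms.

Barriers from the minimum at the reactant end of the path, in electronic energy, in the gas phase, on geometries optimised at B3LYP-D3(BJ)/def2-SVP. Between B3LYP/def2-SVP and B3LYP-D3(BJ)/def2-SVP this step's barrier moves by -0.6 kcal/mol: from 76.8 kcal/mol to 76.2 kcal/mol. Among the 85 steps of its class computed alike the median move is -0.5 kcal/mol; between -0.8 kcal/mol and +0.1 kcal/mol lie eight of ten: this step lies inside that span. A small median move, -0.5 kcal/mol: what counts on a next step of this class computed alike is the allowance, 0.6 kcal/mol around the barrier at B3LYP/def2-SVP with the median added: it held in eight of ten or more of these steps. This step's own sum, 76.3 kcal/mol, misses its barrier at B3LYP-D3(BJ)/def2-SVP by 0.1 kcal/mol: within the allowance; taken as it is, the barrier at B3LYP/def2-SVP misses that at B3LYP-D3(BJ)/def2-SVP by 0.6 kcal/mol; this step is one of the 85 steps counted.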